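The question is which bonds this step changes, between which atoms, and what margin belongs on a further step of its class. In the drawing `C[Si:7](C)(C)[N:3](c1ccccc1)[CH:1]=[O:9]>>C[Si:7](C)(C)[O:9]/[CH:1]=[N:3]/c1ccccc1`, the reacting nitrogen N3 carries three groups: a trimethylsilyl group through Si7, a phenyl ring, and the formyl carbon C1, which holds one hydrogen and a double bond to O9. As drawn, from left to right, this step is a 1,3-shift of a silyl group from nitrogen to oxygen. The left-hand molecule is a formamide with the silyl group and the phenyl ring on its nitrogen, and it is neutral, with no formal charge on any atom. The right-hand molecule is an isomer of it, a silyl imidate, also free of formal charges. On the product side Si7-O9 is the new bond, and Si7-N3 is gone. N3-C1 rises to a double bond, and C1-O9 drops to a single bond. N3 ends with two neighbours, C1 and the phenyl ring, where the reactant gave it three. O9 ends with two neighbours as well, C1 and Si7, where the reactant gave it C1 alone. The new double bond is drawn with O9 and the phenyl ring on opposite sides. One set of geometries, optimised at B3LYP-D3(BJ)/def2-SVP, serves both levels; by reaction energy is meant the difference between the reactant and the product, each at its lowest located minimum; the comparison is of electronic energies in the gas phase. The reaction energy of this step is -0.4 kcal/mol at M06-2X/def2-TZVP, 0.8 kcal/mol at ωB97M-V/def2-TZVP: a shift of +1.2 kcal/mol; so the reaction energy changes sign with the level. Within the class, over 198 counted steps, shifts run from +0.5 kcal/mol to +1.4 kcal/mol in eight cases of ten, with a median of +0.9 kcal/mol; among those counted, this step lies inside that span. For a further step of this class, add 0.9 kcal/mol to its reaction energy at M06-2X/def2-TZVP to estimate the one at ωB97M-V/def2-TZVP, allowing 0.5 kcal/mol (how far that span reaches from its median); the margin is on the shift between the two levels alone, not on how accurate either level is. For this step the rule yields -0.4 kcal/mol plus 0.9 kcal/mol, that is 0.5 kcal/mol, against 0.8 kcal/mol at ωB97M-V/def2-TZVP, a gap of 0.3 kcal/mol, inside the margin.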